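`C[c:7]1oc(=O)[cH:9][cH:3][cH:8]1.OC[C:4]#[CH:6]>>C[C@@:7]12OC(=O)[C@@H:9]([CH:3]=[CH:8]1)[CH:6]=[C:4]2CO`

`C[c:7]1oc(=O)[cH:9][cH:3][cH:8]1.CS[C:4]#[CH:6]>>CS[C:4]1=[CH:6][C@H:9]2C(=O)O[C@:7]1(C)[CH:8]=[CH:3]2`

Read from left to right, both reactions drawn here are of one class: each is a Diels-Alder reaction of a 2-pyrone with an alkyne.

Single change between the two drawings: the group on C4 of the alkyne. The hydroxymethyl member carries a hydroxymethyl group there, and the methylthio member carries a methylthio group, with sulfur bonded straight to C4. The other alkyne carbon, C6, bears a hydrogen in both. The diene partner is the same molecule in both reactions: a methyl-substituted pyrone, a six-membered cyclic ester whose ring runs from the ring oxygen through the carbonyl carbon to C9, C3, C8 and C7, with the methyl group on C7. C7 and C9 are the diene ends.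

Two bonds form, C9-C6 and C7-C4, and none breaks as drawn. C9-C3 and C8-C7, double in the pyrone, each drop to a single bond. C3-C8 rises to a double bond. C6-C4 drops from triple to a double bond. The varied group therefore stands directly on an atom that gains a bond, and next to C6, which gains the other one. Each product is a bridged bicyclic lactone with bridgeheads C7 and C9, joined by the ester unit, by C8 and C3, and by C4 and C6, with the varied group still on C4.

No structure is optimised anew for the other kind of energy: geometries and harmonic frequencies are those of B3LYP-D3(BJ)/def2-SVP; all barriers here come from one level, B3LYP-D3(BJ)/def2-SVP, in the gas phase; no lower barrier is named where the two lie within 1.0 kcal/mol; the zero of both barriers is the separated molecules; 298.15 K and 1 atm, ideal gas, are the conditions of the free energies; two freely moving molecules have become one body at the saddle point, which trades translation and rotation for vibration, and the free energy counts this trade where the electronic energy does not.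

The barriers in electronic energy are 17.9 kcal/mol for the hydroxymethyl member and 16.9 kcal/mol for the methylthio member; the gap, 1.0 kcal/mol, is too close to call.

For the hydroxymethyl member the barrier in free energy is 32.6 kcal/mol, for the methylthio member it is 30.7 kcal/mol: the two lie 1.9 kcal/mol apart, and the methylthio member has the lower barrier.

From electronic energy to free energy the hydroxymethyl member's barrier moves by +14.7 kcal/mol and the methylthio member's by +13.8 kcal/mol; with its sign, as the methylthio member's barrier less the hydroxymethyl member's, the gap reads -1.0 kcal/mol and then -1.9 kcal/mol: a move of 0.9 kcal/mol.

For the 533 pairs counted in this class, which 315 reactions make up, 13.3 kcal/mol is the median size of a barrier's move and 0.6 kcal/mol that of a gap's; eight of ten gaps move by 1.9 kcal/mol or less; among the 344 pairs with a called gap in electronic energy the order is the same in free energy for 265, the other way round for 4 and too close to call for 75; this pair is one of those counted.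

If a further pair of this class is in question, carry the gap over from electronic energy to free energy unchanged and allow 1.9 kcal/mol, which covers eight cases of ten; against a gap's 0.6 kcal/mol, a barrier's own median move is 13.3 kcal/mol: twice as much or more; how true the harmonic treatment is lies outside these numbers.

This pair's gap moves by 0.9 kcal/mol, within the 1.9 kcal/mol that eight of ten keep; the order of the two is too close to call in electronic energy and called in free energy, with the methylthio member the lower.

How often such an estimate holds was counted on some computed cases of the class; for further cases it may hold less often.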